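`C[C:1]1=[C:10](c2ccccc2)[C@@:6]2(F)[C:5](=O)[O:3][C@@H:7]1[CH:2]=[CH:4]2`

Fluorine on C6, a hydrogen on C7, a methyl group on C1 next to C7, a phenyl group on C10 next to C6: those are the groups to note in `C[C:1]1=[C:10](c2ccccc2)[C@@:6]2(F)[C:5](=O)[O:3][C@@H:7]1[CH:2]=[CH:4]2>>O=[C:5]=[O:3].C[c:1]1[cH:7][cH:2][cH:4][c:6](F)[c:10]1-c1ccccc1`. The step drawn here, read from left to right, is a retro-Diels-Alder loss of carbon dioxide from the bicyclic adduct of a 2-pyrone and an alkyne.

Left side: one molecule, a bicycle with C6 and C7 as its bridgeheads. Three bridges of two atoms each run between them. C10 and C1 form one, joined by a double bond. C4 and C2 form another, also joined by a double bond, with one hydrogen on each. The third is the lactone bridge: C5 is a carbonyl carbon attached to C6, and O3 links C5 to C7.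

Right side: two molecules. One is carbon dioxide, made up of C5, O3 and the carbonyl oxygen on C5. The other is a biaryl, its fluorinated benzene ring built from C1, C7, C2, C4, C6 and C10, with the phenyl ring as its second ring. C10, the carbon carrying the phenyl ring, has C1 and C6 as its ring neighbours, which puts the methyl group and the fluorine on either side of the bond between the two rings.

Two bonds break: C6-C5 and C7-O3. No pair of atoms unbonded on the left is bonded on the right. O3-C5 rises to a double bond. C6 and C7 each have four neighbours on the left and three on the right, and both stereocentres are gone.

Each reaction energy is taken between the separate, relaxed molecules of the two sides; the geometries come from B3LYP-D3(BJ)/def2-SVP and stay the same at both levels; the energies are electronic, in the gas phase. For this step the calculation gives a reaction energy of -47.2 kcal/mol at B3LYP-D3(BJ)/def2-SVP and of -52.7 kcal/mol at B3LYP-D3(BJ)/def2-TZVP, a shift of -5.5 kcal/mol. In this class, with 367 steps counted, the median shift is -5.2 kcal/mol, with eight of ten between -6.1 kcal/mol and -4.8 kcal/mol; this step is among those counted and lies inside that span. With a further step of this class in hand, the estimate of the reaction energy at B3LYP-D3(BJ)/def2-TZVP is the value at B3LYP-D3(BJ)/def2-SVP less 5.2 kcal/mol, usually to within 0.9 kcal/mol, that span's farthest reach from its median; the margin is on the shift between the two levels alone, not on how accurate either level is. Worked on this step, -47.2 kcal/mol less 5.2 kcal/mol makes -52.4 kcal/mol; the calculation at B3LYP-D3(BJ)/def2-TZVP has -52.7 kcal/mol, a gap of 0.3 kcal/mol, inside the margin.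

How often such an estimate holds was counted on some computed cases of the class; for further cases it may hold less often.

B3LYP-D3(BJ)/def2-TZVP puts this step's reaction energy too low: on the same geometries ωB97M-V/def2-TZVP gives -44.1 kcal/mol.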